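Question: for the step `Fc1cccc([C:3](=[O:5])[N-:4][N+:9]#[C:1]c2ccccc2)c1>>Fc1cccc(-[c:3]2[o:5][c:1](-c3ccccc3)[n:9][n:4]2)c1`, how high is the barrier at each level of theory applied to one set of optimised structures, and how far does each value lie from that of the level on which the structures were optimised?

Answer. C1 carries an unsubstituted phenyl ring and is triply bonded to N9, the atom with the formal positive charge. N9 is joined to N4, the atom with the formal negative charge, and N4 sits on the carbonyl carbon C3. C3 bears the fluorophenyl ring and is doubly bonded to O5. The atoms C1, N9, N4, C3 and O5 form an open chain, so joining its two ends closes a ring of five atoms. C1-O5 is the new bond, and both formal charges are gone in the product. As drawn, C3-O5 drops to a single bond and N4-C3 rises to a double bond, while C1-N9, a triple bond in the reactant, stands as a double bond in the product.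

The step drawn here, read from left to right, is a ring closure of an N-acyl nitrile imine to a 1,3,4-oxadiazole.

Two things are open. How high is the saddle point on the way from one structure to the other? How much energy separates the two ends?

The saddle point and the minima on both sides were optimised at B3LYP-D3(BJ)/def2-SVP in gas phase, and every other level here is a single point on those structures. Barriers are counted from the reactant at its lowest located minimum; unless something else is named they are given in electronic energy, in the gas phase, at B3LYP-D3(BJ)/def2-SVP. The closure has a 6.6 kcal/mol barrier in electronic energy above the reactant at its lowest located minimum at B3LYP-D3(BJ)/def2-SVP in the gas phase. For the whole step the calculation has a reaction energy in electronic energy between the separate, relaxed molecules of the two sides at B3LYP-D3(BJ)/def2-SVP in the gas phase that comes to -31.7 kcal/mol.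

What do the single points give? Begin with B3LYP/6-31G(d), whose name opens like that of the optimisation level. This single point assigns the closure a 5.9 kcal/mol barrier in electronic energy above the reactant at its lowest located minimum at B3LYP/6-31G(d)//B3LYP-D3(BJ)/def2-SVP in the gas phase. Over the whole step it reports a reaction energy in electronic energy between the separate, relaxed molecules of the two sides at B3LYP/6-31G(d)//B3LYP-D3(BJ)/def2-SVP in the gas phase that comes to -34.2 kcal/mol. In electronic energy in the gas phase, the change from B3LYP-D3(BJ)/def2-SVP to B3LYP/6-31G(d)//B3LYP-D3(BJ)/def2-SVP moves the barrier, counted from the reactant at its lowest located minimum, by 0.7 kcal/mol, which counts as about the same.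

Next comes PBE0-D3(BJ)/def2-TZVP, another functional. The closure now has a 6.6 kcal/mol barrier in electronic energy above the reactant at its lowest located minimum at PBE0-D3(BJ)/def2-TZVP//B3LYP-D3(BJ)/def2-SVP in the gas phase. For the whole step there stands a reaction energy in electronic energy between the separate, relaxed molecules of the two sides at PBE0-D3(BJ)/def2-TZVP//B3LYP-D3(BJ)/def2-SVP in the gas phase that comes to -36.7 kcal/mol. In electronic energy in the gas phase, the change from B3LYP-D3(BJ)/def2-SVP to PBE0-D3(BJ)/def2-TZVP//B3LYP-D3(BJ)/def2-SVP moves the barrier, counted from the reactant at its lowest located minimum, by 0.0 kcal/mol, which counts as about the same.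

The remaining two levels, M06-2X/6-311+G(d,p) and ωB97X-D/6-311+G(d,p), share one basis set. The former assigns the closure an 8.1 kcal/mol barrier in electronic energy above the reactant at its lowest located minimum at M06-2X/6-311+G(d,p)//B3LYP-D3(BJ)/def2-SVP in the gas phase. Its value for the whole step is a reaction energy in electronic energy between the separate, relaxed molecules of the two sides at M06-2X/6-311+G(d,p)//B3LYP-D3(BJ)/def2-SVP in the gas phase that comes to -36.9 kcal/mol. In electronic energy in the gas phase, the change from B3LYP-D3(BJ)/def2-SVP to M06-2X/6-311+G(d,p)//B3LYP-D3(BJ)/def2-SVP raises the barrier, counted from the reactant at its lowest located minimum, by 1.5 kcal/mol. The latter assigns the closure a 6.8 kcal/mol barrier in electronic energy above the reactant at its lowest located minimum at ωB97X-D/6-311+G(d,p)//B3LYP-D3(BJ)/def2-SVP in the gas phase. Its value for the whole step is a reaction energy in electronic energy between the separate, relaxed molecules of the two sides at ωB97X-D/6-311+G(d,p)//B3LYP-D3(BJ)/def2-SVP in the gas phase that comes to -36.2 kcal/mol. In electronic energy in the gas phase, the change from B3LYP-D3(BJ)/def2-SVP to ωB97X-D/6-311+G(d,p)//B3LYP-D3(BJ)/def2-SVP moves the barrier, counted from the reactant at its lowest located minimum, by 0.2 kcal/mol, which counts as about the same.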